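In `CO[CH:9]([NH2:7])[CH2:3]O.[NH:8]=[CH2:2]>>[H]/[N:7]=[CH:9]\OC.O[CH2:3][CH2:2][NH2:8]`, a methoxy group, an amino group and a hydroxymethyl group sit on C9 of the first molecule, and the second molecule is methanimine. The steps of one class all share one pattern of changing bonds between the same elements; in this step a carbon-carbon bond forms, a hydrogen-nitrogen bond forms, a carbon-carbon bond breaks, a hydrogen-nitrogen bond breaks, a carbon-nitrogen single bond becomes a double bond and a carbon-nitrogen double bond becomes a single bond; the members are steps that start from two molecules, taken from a public data set and computed anew. In the steps of one class the same bonds change and the same ones share an atom; the members have at most 10 non-hydrogen atoms. The first molecule is a chain of two carbons: C9 also carries one hydrogen, and its amino nitrogen N7 bears two hydrogens, one of them H7, while C3 carries two hydrogens and the hydroxyl group. In methanimine, C2 and N8 are joined by a double bond; C2 bears two hydrogens and N8 bears one. The C3-C9 bond breaks and C3-C2 forms, which links the hydroxymethyl carbon to the carbon of the imine. H7-N7 breaks and N8-H7 forms. C9-N7 rises to a double bond, and C2-N8 drops to a single bond. At the saddle point, the reacting atoms C3, C9, N7, H7, N8 and C2 form a ring of six atoms. The products are methyl formimidate, in which C9 bears the methoxy group and one hydrogen and is double-bonded to N7, and ethanolamine, in which the new chain carries N8 on C2 and the hydroxyl group on C3. The two barriers told here count from the separated molecules; in this class two molecules meet at the saddle point; all at B3LYP-D3(BJ)/def2-SVP in the gas phase, the geometries and harmonic frequencies too. The zero-point energy is the vibrational energy left at absolute zero; the saddle point's share less the starting point's is added to the electronic barrier. With zero-point energy the barrier of this step reads 63.2 kcal/mol, in electronic energy 65.2 kcal/mol: they differ by the correction, -2.0 kcal/mol. 91 steps counted for the class: a median correction of -1.6 kcal/mol, four in five between -3.0 kcal/mol and -0.1 kcal/mol; this step's correction lies inside that range. Taking 1.6 kcal/mol off the electronic barrier of each of these steps gave the one with zero-point energy to within 1.5 kcal/mol in at least four cases in five: the margin to keep. 65.2 kcal/mol less 1.6 kcal/mol leaves 63.6 kcal/mol; computed: 63.2 kcal/mol; the gap, 0.4 kcal/mol, lies inside the margin. B3LYP-D3(BJ)/def2-SVP puts this step's electronic barrier too low: on the same geometries ωB97M-V/def2-TZVP gives 76.0 kcal/mol.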